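`c1ccc([C:4]#[N+:3][CH2-:2])cc1.COC(=O)OC[C:9]#[CH:5]`

Two bonds have to be made, C4-C5 and C2-C9, and nothing is drawn as broken. I write the reaction down: `c1ccc([C:4]#[N+:3][CH2-:2])cc1.COC(=O)OC[C:9]#[CH:5]>>COC(=O)OC[C:9]1=[CH:5][C:4](c2ccccc2)=[N:3][CH2:2]1`. As drawn, from left to right, this step is a 1,3-dipolar cycloaddition of a nitrile ylide to an alkyne.

I read the left side first. In the first partner, C4 carries the phenyl ring and is triply bonded to N3. N3 bears the formal positive charge. C2 is a methylene end on N3, and it bears the formal negative charge. That gives me a chain of three atoms: C2, N3, C4. Its two outer atoms, C2 and C4, are the ones that take on new partners.

Now the second partner. C5 is the terminal carbon of the alkyne and keeps its hydrogen. C9 is the inner alkyne carbon. It carries a methylene group, and that group leads through oxygen to the methyl carbonate. C5-C9 is drawn triple on the left and double on the right.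

Then the right side. The drawn product holds a ring of five atoms. Going round it, I meet C2, N3, C4, C5 and C9. So C4 is tied to C5, and C2 is tied to C9. The phenyl ring stays on C4 and the side chain stays on C9. N3 and C2 carry no formal charge any more, and N3-C4 has gone from triple to double. That is everything the drawing gives me, and I commit to it.

I fix my terms before going on. Unless something else is named, an energy here is an electronic energy at B3LYP-D3(BJ)/def2-SVP in the gas phase, and a barrier is counted from the complex of the two partners. The charges are IAO charges and the bond orders are of Wiberg's kind, in the IAO basis.

Where does the transition state lie? The transition state lies at 29% of the stretch of the path in which the bonds change. How far have the bond changes come there? Judged by how far the bond changes have come at the transition state, 18% on average (under 40% early, over 60% late), the transition state is early; the per cent of the stretch says where it lies on the way, which is another measure.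

I look at two atom pairs at this point, C4 with C5 and then C2 with C9. 29% into the stretch of the path in which the bonds change, the electronic energy at B3LYP-D3(BJ)/def2-SVP in the gas phase stands at 7.8 kcal/mol above the complex of the two partners; C4-C5 is 2.41 Å long (bond order 0.21), C2-C9 is 2.61 Å long (0.17).

How high is the barrier? The climb comes out as a 7.8 kcal/mol barrier in electronic energy above the complex of the two partners at B3LYP-D3(BJ)/def2-SVP in the gas phase. Beside it stands a 9.9 kcal/mol barrier in electronic energy above the complex of the two partners at ωB97M-V/def2-TZVP//B3LYP-D3(BJ)/def2-SVP in the gas phase.

The path has a single stage. Do C4-C5 and C2-C9 change together, or one after the other? Along the path C4-C5 and C2-C9 change together.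

I go on along the path and take the same two pairs again, C4 with C5 and C2 with C9. 74% into the stretch of the path in which the bonds change, the electronic energy at B3LYP-D3(BJ)/def2-SVP in the gas phase stands at 27.0 kcal/mol below the complex of the two partners; C4-C5 is 1.92 Å long (bond order 0.81), C2-C9 is 1.92 Å long (0.78).

The point at 74% of that stretch is not the path's end: its energy stands 64.3 kcal/mol above the minimum at the product end of the path. The calculation gives a -91.3 kcal/mol reaction energy in electronic energy between the minima at the two ends of the path at B3LYP-D3(BJ)/def2-SVP in the gas phase.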